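Question: for the ring closure `CC(=O)[C:7]#[N+:5][O-:8].COC(=O)O[CH:2]=[CH2:1]>>COC(=O)O[C@H:2]1[C:7](C(C)=O)=[N:5][O:8][CH2:1]1`, follow the changing bonds along the computed path and state where the transition state lies and what the climb costs.

Answer. Start with what the drawn structures show. In `CC(=O)[C:7]#[N+:5][O-:8]` the carbon C7 carries an acetyl group on one side and is triply bonded to N5 on the other; N5 bears a formal positive charge and the terminal oxygen O8 a formal negative one. In `COC(=O)O[CH:2]=[CH2:1]` the alkene runs from the methylene end C1 to C2, and C2 carries the oxygen of a methyl carbonate group. The product `COC(=O)O[C@H:2]1[C:7](C(C)=O)=[N:5][O:8][CH2:1]1` is a ring of five atoms as drawn, made up of C2, C7, N5, O8 and C1. In it the acetyl-bearing carbon stands next to the carbonate-bearing carbon, and the oxygen is joined to the methylene carbon.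

From this the list of bond changes can be written down. C7-C2 forms and O8-C1 forms. C7-N5 drops to a double bond, and C2-C1 drops to a single bond. At the saddle point the reacting atoms form a ring of five atoms.

The open questions are these. Where in the stretch of bond changes does the transition state lie? Do the bonds change in one go or in separate phases? How high is the barrier, and where does the energy stand when the ring is about to be complete?

Two conventions come before any number. On the bonding measures, the bond orders are of Wiberg's kind, in the IAO basis and the charges are IAO charges. On the energies, unless something else is named, an energy here is an electronic energy at B3LYP-D3(BJ)/def2-SVP in the gas phase, and a barrier is counted from the complex of the two partners.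

Now walk the path from the reactant end. The thing to look at on the way up is the pair of gaps between the two molecules, carbon to carbon and oxygen to carbon, and the energy that goes with them: at 26% of the stretch of the path in which the bonds change the electronic energy at B3LYP-D3(BJ)/def2-SVP in the gas phase is 18.2 kcal/mol above the complex of the two partners, with C7-C2 at 2.31 Å (bond order 0.20), O8-C1 at 2.35 Å (0.16).

Next comes the location of the saddle point. In the calculation the transition state comes at 38% of the stretch of the path in which the bonds change. As a verdict on its character, judged by how far the bond changes have come, the transition state is early.

At that saddle point the energy question is due. The path itself has a barrier of 19.5 kcal/mol in electronic energy above the complex of the two partners at B3LYP-D3(BJ)/def2-SVP in the gas phase. A single-point energy on the same geometries yields a barrier of 22.2 kcal/mol in electronic energy above the complex of the two partners at ωB97M-V/def2-TZVP//B3LYP-D3(BJ)/def2-SVP in the gas phase.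

The question of phases is then settled directly: along the path the bonds change in one stage. For the two new bonds separately the midpoints are available. According to the bond orders, C7-C2 reaches half of its change at 49% of the stretch of the path in which the bonds change, and O8-C1 reaches half of its change at 55% of that stretch.

What remains is the product end of the stretch. There the same two contacts are to be inspected again, this time against the lengths of ordinary single bonds within a closed ring, along with the position of the energy relative to the starting complex: at 96% of the stretch of the path in which the bonds change the electronic energy at B3LYP-D3(BJ)/def2-SVP in the gas phase is 19.7 kcal/mol below the complex of the two partners, with C7-C2 at 1.61 Å (bond order 0.93), O8-C1 at 1.63 Å (0.84).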